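I start with what the drawing tells me. The reactant is `C[C@:5](F)([CH2:4][CH:1]=[CH2:2])[CH:6]=[CH2:8]`. C5 is a quaternary carbon. It carries a methyl group, a fluorine, the vinyl group made of C6 and C8, and the allyl arm that begins at C4. The allyl arm runs from C4 through C1 to the terminal methylene C2. So I have two terminal alkenes joined through C4 and C5.

Now the product, `C/[C:5](F)=[CH:6]\[CH2:8][CH2:2][CH:1]=[CH2:4]`. I go through the bonds one by one. C2-C8 forms, joining the two methylene ends. C4-C5 breaks, so the allyl arm leaves the quaternary carbon. C1-C4 rises to a double bond. C5-C6 rises to a double bond, and now the fluorine and the methyl group sit on an alkene carbon. C2-C1 drops to a single bond. C6-C8 drops to a single bond. The atom count is unchanged; this is an isomerisation within one molecule.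

I count the reacting atoms: C2, C1, C4, C5, C6, C8. At the saddle point they form a ring of six atoms, and its shape in the calculation is a chair. That saddle point and the minima on both sides were optimised at B3LYP-D3(BJ)/def2-SVP. All other levels are single points on those geometries.

What do I want to know? How high is the barrier at the geometry's own level? How does the number differ at the other levels? Where does the product lie against the reactant?

I fix the convention: unless something else is named, an energy here is an electronic energy at B3LYP-D3(BJ)/def2-SVP in the gas phase, and a barrier is counted from the reactant at its lowest located minimum.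

The climb comes out as a barrier in electronic energy above the reactant at its lowest located minimum at B3LYP-D3(BJ)/def2-SVP in the gas phase that comes to 33.5 kcal/mol. The two sides are separated by a -0.9 kcal/mol reaction energy in electronic energy between the separate, relaxed molecules of the two sides at B3LYP-D3(BJ)/def2-SVP in the gas phase.

I keep the method's name and swap the basis set. The single points yield a barrier in electronic energy above the reactant at its lowest located minimum at B3LYP-D3(BJ)/6-31G(d)//B3LYP-D3(BJ)/def2-SVP in the gas phase that comes to 32.9 kcal/mol. As for the difference, in electronic energy in the gas phase, the change from B3LYP-D3(BJ)/def2-SVP to B3LYP-D3(BJ)/6-31G(d)//B3LYP-D3(BJ)/def2-SVP moves the barrier, counted from the reactant at its lowest located minimum, by 0.6 kcal/mol, which counts as about the same.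

Next level. Here I find a barrier in electronic energy above the reactant at its lowest located minimum at PBE0-D3(BJ)/def2-TZVP//B3LYP-D3(BJ)/def2-SVP in the gas phase that comes to 33.8 kcal/mol. Set against the starting value, in electronic energy in the gas phase, the change from B3LYP-D3(BJ)/def2-SVP to PBE0-D3(BJ)/def2-TZVP//B3LYP-D3(BJ)/def2-SVP moves the barrier, counted from the reactant at its lowest located minimum, by 0.3 kcal/mol, which counts as about the same. The reaction energy appears as a -2.0 kcal/mol reaction energy in electronic energy between the separate, relaxed molecules of the two sides at PBE0-D3(BJ)/def2-TZVP//B3LYP-D3(BJ)/def2-SVP in the gas phase.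

Next level. The computed value is a barrier in electronic energy above the reactant at its lowest located minimum at M06-2X/6-311+G(d,p)//B3LYP-D3(BJ)/def2-SVP in the gas phase that comes to 37.4 kcal/mol. For this one, in electronic energy in the gas phase, the change from B3LYP-D3(BJ)/def2-SVP to M06-2X/6-311+G(d,p)//B3LYP-D3(BJ)/def2-SVP raises the barrier, counted from the reactant at its lowest located minimum, by 3.9 kcal/mol. The two sides stand apart by a 0.5 kcal/mol reaction energy in electronic energy between the separate, relaxed molecules of the two sides at M06-2X/6-311+G(d,p)//B3LYP-D3(BJ)/def2-SVP in the gas phase.

One level remains. It has a barrier in electronic energy above the reactant at its lowest located minimum at ωB97X-D/def2-SVP//B3LYP-D3(BJ)/def2-SVP in the gas phase that comes to 39.3 kcal/mol. In this case, in electronic energy in the gas phase, the change from B3LYP-D3(BJ)/def2-SVP to ωB97X-D/def2-SVP//B3LYP-D3(BJ)/def2-SVP raises the barrier, counted from the reactant at its lowest located minimum, by 5.8 kcal/mol.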